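`CNC(=O)[C@H:3]([CH2:9][CH:2]=[CH2:6])[CH:8]=[CH2:1]`

Let us take this one slowly, and you keep your eyes on the carbon labels. One bond has to be made, C6-C1, and one bond has to be broken, C9-C3. Here is the reactant with its labels, `CNC(=O)[C@H:3]([CH2:9][CH:2]=[CH2:6])[CH:8]=[CH2:1]`, and here is the product, `CNC(=O)/[CH:3]=[CH:8]/[CH2:1][CH2:6][CH:2]=[CH2:9]`.

Read the connections off the drawing. C3 carries the amide group, a vinyl group made of C8 and C1, and an allyl group made of C9, C2 and C6. What lies between the two ends that must meet? Count along the chain with me: C1, C8, C3, C9, C2, C6. That makes six carbon atoms, and in the transition state of the calculation they form a ring of six atoms in a chair shape.

The double bonds have to move as well. C8-C1 drops to a single bond and C3-C8 rises to a double bond. On the allyl side, C6-C2 drops to a single bond and C2-C9 rises to a double bond. In the product the new double bond stands next to the amide carbonyl, and the other one ends the chain.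

So what is open? How high is the climb? Where on the path does the transition state lie? And how do the making and the breaking of the two single bonds share the path?

Two conventions come in now, and you need them only once. For the energies, barriers are counted from the minimum at the reactant end of the path; unless something else is named they are given in electronic energy, in the gas phase, at B3LYP-D3(BJ)/def2-SVP. For the bonds, bond orders are Wiberg bond orders in the IAO basis and charges are IAO charges.

Now walk the path from the reactant end. Look at the gap between the two terminal carbons and at the bond that holds the allyl group on C3: at 2% of the stretch of the path in which the bonds change the electronic energy at B3LYP-D3(BJ)/def2-SVP in the gas phase is 9.6 kcal/mol above the minimum at the reactant end of the path, with C6-C1 at 2.69 Å (bond order 0.04), C9-C3 at 1.60 Å (0.91).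

Where is the top? In the calculation, the transition state lies at 51% of the stretch of the path in which the bonds change. Keep watching the same two distances there: at 51% of the stretch of the path in which the bonds change the electronic energy at B3LYP-D3(BJ)/def2-SVP in the gas phase is 29.4 kcal/mol above the minimum at the reactant end of the path, with C6-C1 at 2.17 Å (bond order 0.41), C9-C3 at 2.11 Å (0.45). Judged by how far the bond changes have come, the transition state is central.

How high is that top, then? The path itself has a barrier in electronic energy above the minimum at the reactant end of the path at B3LYP-D3(BJ)/def2-SVP in the gas phase that comes to 29.4 kcal/mol. On the same geometries the second method gives a barrier in electronic energy above the minimum at the reactant end of the path at ωB97M-V/def2-TZVP//B3LYP-D3(BJ)/def2-SVP in the gas phase that comes to 36.0 kcal/mol.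

How are the two bond changes placed along the way? On the forming side, C6-C1 is half changed at 57% of the stretch of the path in which the bonds change. On the breaking side, C9-C3 is half changed at 48% of that stretch. As for the shape of the whole, the path runs in one stage.

Go on past the top and look once again at the same pair of bonds on the product side: at 77% of the stretch of the path in which the bonds change the electronic energy at B3LYP-D3(BJ)/def2-SVP in the gas phase is 19.7 kcal/mol above the minimum at the reactant end of the path, with C6-C1 at 1.84 Å (bond order 0.78), C9-C3 at 2.37 Å (0.15).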